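`[CH2:1]=[S+:6][O-:2].C/[CH:8]=[CH:5]\C(F)(F)F>>C[C@H:8]1[O:2][S:6][CH2:1][C@H:5]1C(F)(F)F`

`[CH2:1]=[S+:6][O-:2].C/[CH:8]=[CH:5]\c1cccc(C#N)c1>>C[C@@H:8]1[O:2][S:6][CH2:1][C@@H:5]1c1cccc(C#N)c1`

One class holds both reactions shown: taken from left to right as drawn, either one is a 1,3-dipolar cycloaddition of a sulfine (a thiocarbonyl oxide) to an alkene.

One group separates the two drawings: the trifluoromethyl member has a trifluoromethyl group on C5, and the 3-cyanophenyl member has a 3-cyanophenyl group there. The left-hand side of each reaction holds two molecules. One is the sulfine `[CH2:1]=[S+:6][O-:2]`, with C1 double-bonded to S6, O2 on S6, and formal charges on S6 and O2. The other is an alkene with C5 double-bonded to C8: `C/[CH:8]=[CH:5]\C(F)(F)F` in the trifluoromethyl member and `C/[CH:8]=[CH:5]\c1cccc(C#N)c1` in the 3-cyanophenyl member. The right-hand side of each reaction holds one molecule with a five-membered ring: `C[C@H:8]1[O:2][S:6][CH2:1][C@H:5]1C(F)(F)F` in the trifluoromethyl member and `C[C@@H:8]1[O:2][S:6][CH2:1][C@@H:5]1c1cccc(C#N)c1` in the 3-cyanophenyl member. The ring runs through C1, S6, O2, C8 and C5. Two bonds are new in both reactions: C1-C5 forms and O2-C8 forms. C1-S6 drops to a single bond. C5-C8 drops to a single bond. The formal charges are gone. On both sides, the changed group sits directly on C5, an atom whose bonds change. In the 3-cyanophenyl member, the cyano group sits on the benzene ring, meta to the ring carbon bonded to C5.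

The reaction energies compared are electronic ones, for the gas phase; two reaction energies within 1.0 kcal/mol of each other are too close to call; otherwise the more negative one is named as the lower; a reaction energy is, for both members, the difference between the separate, relaxed molecules of the two sides, left-hand side subtracted from right-hand side; the same structures, those optimised at B3LYP-D3(BJ)/def2-SVP, are used at both levels. The reaction energies at B3LYP-D3(BJ)/def2-SVP are -48.4 kcal/mol (the trifluoromethyl member) and -46.6 kcal/mol (the 3-cyanophenyl member): a difference of 1.8 kcal/mol, and the trifluoromethyl member lies lower. At B3LYP-D3(BJ)/def2-TZVP, -29.5 kcal/mol is computed as the reaction energy of the trifluoromethyl member, -28.9 kcal/mol as that of the 3-cyanophenyl member; the two differ by 0.6 kcal/mol: too close to call. The 3-cyanophenyl member's reaction energy less the trifluoromethyl member's equals the energy of an exchange on paper, in which the 3-cyanophenyl member's reaction runs forwards and the trifluoromethyl member's backwards. As the level changes, the trifluoromethyl member's reaction energy shifts by +18.9 kcal/mol, the 3-cyanophenyl member's by +17.7 kcal/mol; that takes the difference from +1.8 kcal/mol to +0.6 kcal/mol: a change of 1.2 kcal/mol. For this class the count runs over 480 pairs, which draw on 376 reactions: a pair's difference changes by a median of 0.6 kcal/mol, against 18.3 kcal/mol for a reaction energy alone, both as sizes; in eight pairs out of ten the change is 1.5 kcal/mol or less; for the 374 pairs that can be ranked at B3LYP-D3(BJ)/def2-SVP, the ranking at B3LYP-D3(BJ)/def2-TZVP is the same in 329, reversed in 2 and too close to call in 43; that count includes this pair. Looking ahead to the next pair of this class, carry the difference at B3LYP-D3(BJ)/def2-SVP over unchanged; eight times out of ten the difference at B3LYP-D3(BJ)/def2-TZVP lies within 1.5 kcal/mol of that; the ranking is kept in 329 of 374 ranked pairs; the 0.6 kcal/mol of a difference compares with 18.3 kcal/mol for a reaction energy on its own: at least double; the accuracy of either level is not what these counts test. This pair: a change of 1.2 kcal/mol in the difference, within the 1.5 kcal/mol that covers eight pairs in ten; at B3LYP-D3(BJ)/def2-SVP the lower reaction energy belongs to the trifluoromethyl member; at B3LYP-D3(BJ)/def2-TZVP the call is too close.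

How often such an estimate holds was counted on some computed cases of the class; for further cases it may hold less often.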